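Which bonds have to be made and broken in `CC(=O)[CH:8]=[N+:9]=[N-:6].C[C:7]#[C:1]Br>>CC(=O)[C@@H:8]1[N:9]=[N:6][C:1](Br)=[C:7]1C`, and what do I allow for on its barrier?

Two bonds have to be made, C8-C7 and N6-C1, and each joins one molecule to the other. The step drawn here, read from left to right, is a 1,3-dipolar cycloaddition of a diazo compound to an alkyne.

Take the molecules one at a time. The diazo compound, `CC(=O)[CH:8]=[N+:9]=[N-:6]`, brings three reacting atoms in a row: C8, N9 and N6. C8 bears one hydrogen and an acetyl group, whose carbonyl carbon carries a methyl group. C8 is joined to N9 by a double bond as drawn, and N9 is joined to the end atom N6 by another double bond. The formal charges stand on those two nitrogens: plus on N9, minus on N6. The alkyne, `C[C:7]#[C:1]Br`, brings two reacting atoms, C7 and C1, joined by a triple bond. C7 bears a methyl group and C1 bears a bromine atom.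

Now pair the ends. C8, the carbon end of the diazo compound, meets C7, the carbon with the methyl group. N6, the nitrogen end, meets C1, the carbon with the bromine atom. Nothing is broken outright: no atom leaves, and every atom of both molecules stays in the product. Among the old bonds, what changes is the order. C8-N9 drops to a single bond and C7-C1 drops to a double bond. Between N9 and N6 the drawing shows a double bond on both sides.

What is new in the product is a five-membered ring of C8, N9, N6, C1 and C7, with the formal charges gone. C8 is now a stereocentre holding its hydrogen and the acetyl group, while C7 keeps its methyl group and C1 its bromine atom.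

Both barriers are electronic energies in the gas phase, counted from the separated molecules, on geometries from B3LYP-D3(BJ)/def2-SVP. Between M06-2X/def2-TZVP and ωB97M-V/def2-TZVP this step's barrier moves by -2.2 kcal/mol: from 21.8 kcal/mol to 19.6 kcal/mol. Of its class 226 steps are computed alike: for them that move has a median of -1.9 kcal/mol, and eight of ten lie between -2.4 kcal/mol and -1.4 kcal/mol: this step lies inside that span. For a next step of this class computed alike: add the class's median to the barrier at M06-2X/def2-TZVP and allow for 0.5 kcal/mol: so near the sum came to the barrier at ωB97M-V/def2-TZVP in eight of ten or more of these steps. Held against this step: the sum, 19.9 kcal/mol, lies 0.3 kcal/mol from the barrier at ωB97M-V/def2-TZVP, 19.6 kcal/mol: inside the allowance.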